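In `c1coc([C:5](c2ccco2)=[CH:7][CH2:3][N:9]=[N+:4]=[N-:6])c1>>c1coc([C:5](c2ccco2)([N:6]=[N+:4]=[N-:9])[CH:7]=[CH2:3])c1`, two furan rings sit on C5, each joined to it through the ring carbon next to the ring oxygen. C5 bears no hydrogen and is doubly bonded to C7, which carries one hydrogen. C7 is singly bonded to C3, a methylene carbon, and C3 holds the azide group through N9. Along that group the chain runs from N9 to the central N4, which bears the formal positive charge, and on to the terminal N6, which bears the formal negative charge. The step drawn here, read from left to right, is a [3,3]-sigmatropic shift of an allylic azide (Winstein rearrangement). Six atoms take part: C5, C7, C3, N9, N4 and N6, joined in that sequence as an open chain. Between the two ends of this chain, N6-C5 forms. In the same step, N9-C3 breaks. C3-C7 rises to a double bond, and C7-C5 drops to a single bond. In the product `[CH2:3]=[CH:7][C:5]([N:6]=[N+:4]=[N-:9])(c1ccco1)c1ccco1`, C5 is a saturated carbon bearing the two furan rings, the azide group through N6 and a vinyl group made up of C7 and C3, while N9 is now the terminal nitrogen with the formal negative charge. Geometries from B3LYP-D3(BJ)/def2-SVP; on them electronic energies in the gas phase, barriers from the reactant at its lowest located minimum. This step's barrier reads 29.9 kcal/mol at B3LYP/def2-SVP and 27.2 kcal/mol at B3LYP-D3(BJ)/def2-SVP, a move by -2.7 kcal/mol. In its class the 141 steps computed alike have a median move of -2.5 kcal/mol; eight of ten moves range from -3.1 kcal/mol to -1.7 kcal/mol: this step lies inside that span. On a next step computed alike the B3LYP/def2-SVP barrier and the class's median together estimate the barrier that B3LYP-D3(BJ)/def2-SVP would give, allowance 0.8 kcal/mol: for eight of ten or more of the counted steps the allowance was enough. Left as it stands, this step's 29.9 kcal/mol at B3LYP/def2-SVP lies 2.7 kcal/mol from its barrier at B3LYP-D3(BJ)/def2-SVP; the sum with the median, 27.4 kcal/mol, is 0.2 kcal/mol off, within the allowance. The 141 steps counted include this step.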